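`C=[CH:4][C:6](C)(C)[C:7](=[O:3])[NH:9]O`

Notes to self on this fragmentation. The bonds change inside a ring of four atoms: C4, C6, C7 and N9. In the reactant `C=[CH:4][C:6](C)(C)[C:7](=[O:3])[NH:9]O` three sides of that ring are bonds as drawn: C4 is bonded to C6, C6 to C7, C7 to N9. The fourth side, between N9 and C4, is open.

Reading the whole step, `C=[CH:4][C:6](C)(C)[C:7](=[O:3])[NH:9]O>>C[C:6](C)=[C:7]=[O:3].C=[CH:4][NH:9]O`: N9-C4 forms, C6-C4 breaks, N9-C7 breaks. What the drawing also shows is that C6-C7 rises to a double bond, giving the ketene `CC(C)=C=O`, while the vinyl group is handed over to nitrogen in `C=CNO`.

Groups around the ring: C6 carries two methyl groups, C4 is the inner carbon of the vinyl group, C7 is the carbonyl carbon with O3 on it, and N9 carries a hydrogen and a hydroxyl group.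

Questions to keep open. How long are the three forming and breaking bonds at the saddle point? Has the new bond to nitrogen come further than the two bonds that break? Does the saddle point look like the reactant or like the products? How high is the climb, and what does the way back cost?

The energies are electronic energies at B3LYP-D3/TZVP in the gas phase, each side as the set optimised it, each molecule on its own: the energies and the saddle point come from the RGD1 data set, which assigned the saddle point to this reaction with a trained classifier and reports no path followed from it at a DFT level. Ours are the bond orders (Wiberg, IAO basis) and the IAO charges, at B3LYP-D3(BJ)/def2-SVP on the set's geometries.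

The optimised saddle point has lengths of 1.55 Å for N9-C4 and 1.98 Å for C6-C4 and 1.61 Å for N9-C7 at the transition state. In bond orders the same picture shows N9-C4 with a bond order of 0.81 and C6-C4 with a bond order of 0.49, beside N9-C7 with a bond order of 0.71. On how far each has come: N9-C4 has made 71% of its change in bond order, and C6-C4 has made 50% of its change in bond order. For the amide bond, N9-C7 has made 41% of its change in bond order. On the new bond against each breaking one: at the transition state, N9-C4 is further along than C6-C4, and N9-C4 is further along than N9-C7 at the transition state. What about the ketene side of the ring? There the calculation finds C6-C7 with a bond order of 1.15 at the transition state. Which side does the saddle point look like? On average the three forming and breaking bonds stand at 54% of their change in bond order, and this is a central transition state.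

Now the energies. The four-membered saddle point comes with an 82.7 kcal/mol barrier above the reactant. Comparing the two sides gives a reaction energy of 36.6 kcal/mol. For the back reaction, ketene plus the vinyl hydroxylamine, the computed figure is a 46.1 kcal/mol reverse barrier above the separate products.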